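In `CCOC(=O)[C:4]#[N+:6][S-:2].C[C:1](C)=[CH:8]OC(F)(F)F>>CCOC(=O)[C:4]1=[N:6][S:2][C:1](C)(C)[C@@H:8]1OC(F)(F)F`, an ethyl ester group sits on C4, two methyl groups sit on C1, and a trifluoromethoxy group and one hydrogen sit on C8, while S2 and N6 bear no group of their own. As drawn, from left to right, this step is a 1,3-dipolar cycloaddition of a nitrile sulfide to an alkene. One reactant, `CCOC(=O)[C:4]#[N+:6][S-:2]`, is drawn with a triple bond between C4 and N6 and a single bond from N6 to S2, with a formal positive charge on N6 and a formal negative charge on S2. The carbonyl carbon of the ester is bonded directly to C4, and the ethyl group stands on the ester oxygen that has no double bond. The other reactant, `C[C:1](C)=[CH:8]OC(F)(F)F`, is an alkene whose double bond joins C1 and C8. C1 holds two methyl groups and no hydrogen. C8 holds one hydrogen and the oxygen of the trifluoromethoxy group, and that oxygen links C8 to a carbon with three fluorines. Two bonds form between the partners. C4-C8 is a new bond, and it joins the ester-bearing carbon of one reactant to the oxygen-bearing carbon of the other. S2-C1 is a new bond as well, and it joins the sulfur to the carbon with the two methyl groups. C8-C1 drops to a single bond. C4-N6, a triple bond in the reactant, is a double bond in the product. The nitrogen-sulfur bond is single on both sides as drawn. The product, `CCOC(=O)[C:4]1=[N:6][S:2][C:1](C)(C)[C@@H:8]1OC(F)(F)F`, bears no formal charge and holds a five-membered ring of three carbons, one nitrogen and one sulfur. Going round it, C4 is joined to N6, N6 to S2, S2 to C1, C1 to C8, and C8 back to C4. Three ring atoms, C4, N6 and S2, come from one reactant, and two, C1 and C8, from the other. The ester group stays on C4, now a ring carbon. The methyl groups stay on C1, next to S2. The trifluoromethoxy group stays on C8, next to C4 and C1, and the ester and trifluoromethoxy groups therefore stand on neighbouring ring atoms. C8 is the one stereocentre drawn. Counted from the complex of the two partners, the energies are electronic, at B3LYP-D3(BJ)/def2-SVP in the gas phase; how far a bond has come is measured by the share made of its change in Wiberg bond order from end to end of the path. The step has a barrier of 13.5 kcal/mol and a reaction energy of -35.7 kcal/mol. The saddle point has C4-C8 at 2.17 Å (bond order 0.31) and S2-C1 at 2.88 Å (bond order 0.22). 28%: so far, on the mean, the two forming bonds have come at the saddle point; over 410 steps of the class, computed alike, the median is 27%, and the middle eight tenths run from 22% to 32%: this step lies inside that span. Of these steps the half with a reaction energy of -33.6 kcal/mol or under has its saddle points at a median of 26%, the other half at 29%: in this class the bonds have come less far at the saddle points of the more downhill steps; this step is of the more downhill half. Beside two other classes computed alike, from the most downhill on, each with its median reaction energy and the median of how far the bonds have come at its saddle points: this step's class, 410 steps: -33.6 kcal/mol, 27%; a transfer of two hydrogens from formic acid to a carbonyl group, drawn as one step, 66 steps: -17.7 kcal/mol, 42%; a [2+2] cycloreversion of a beta-lactam to an alkene and an isocyanate, 34 steps: +13.8 kcal/mol, 66%. Eight of ten or more of the steps of this step's class keep within 5 points of its median; allow for as much on a next step of the class; less far the more downhill that next step is. B3LYP-D3(BJ)/def2-SVP puts this step's reaction energy too high: on the same geometries ωB97M-V/def2-TZVP gives -46.9 kcal/mol. At ωB97M-V/def2-TZVP the median reaction energy for this step's class would be about -44 kcal/mol in place of -33.6 kcal/mol.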